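The bonds to make and break can be read off the drawing: `Fc1ccc([C:4]#[N+:1][N-:6][CH:8]=[CH2:3])cc1>>Fc1ccc([C:4]2=[N:1][N:6]=[CH:8][CH2:3]2)cc1`. As drawn, from left to right, this step is a 1,5-electrocyclisation of an N-vinyl nitrile imine. The one bond to make is C4-C3, and it closes the ring; no pair of atoms joined on the left is parted on the right. The other changes are changes of drawn order. C4-N1 is triple on the left and double on the right, N6-C8 rises to a double bond, and C8-C3 drops to a single bond. The molecule on the left is an open chain: C4 is joined to N1, N1 to N6, and N6 to the vinyl group of C8 and C3. N1 carries a formal plus charge and N6 a formal minus charge. The molecule on the right is neutral, with a five-membered ring of C4, N1, N6, C8 and C3. C4 bears a benzene ring with a fluorine atom opposite the point of attachment, and it has no hydrogen. C8 bears one hydrogen. C3 is the methylene end of the vinyl group and bears two hydrogens. By reaction energy is meant the difference between the reactant and the product, each at its lowest located minimum; only the level of the energy changes: the geometries are those of B3LYP-D3(BJ)/def2-SVP; the energies are electronic, in the gas phase. The reaction energy of this step is -36.5 kcal/mol at B3LYP/def2-SVP, -38.5 kcal/mol at B3LYP-D3(BJ)/def2-SVP; the shift is -2.0 kcal/mol. In this class, with 133 steps counted, the shift has its median at -1.5 kcal/mol; -2.1 kcal/mol to -0.7 kcal/mol holds eight of ten; this step is among those counted and lies inside that span. With a further step of this class in hand, the estimate of the reaction energy at B3LYP-D3(BJ)/def2-SVP is the value at B3LYP/def2-SVP less 1.5 kcal/mol, with a margin of 0.8 kcal/mol (how far the span above reaches from its median); such a margin covers the move from one level to the other and says nothing of the error left at the second. Worked on this step, -36.5 kcal/mol less 1.5 kcal/mol makes -38.0 kcal/mol; the value computed at B3LYP-D3(BJ)/def2-SVP is -38.5 kcal/mol; the difference, 0.5 kcal/mol, is inside the margin. B3LYP-D3(BJ)/def2-SVP puts this step's reaction energy too high: on the same geometries ωB97M-V/def2-TZVP gives -50.4 kcal/mol.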